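`N#C[c:3]1[cH:2][cH:8]o[cH:7]1.COC[C:9](C)=[S:6]`

What changes in the cycloaddition of a furan with a thioketone when the group on C9 is methoxymethyl in one reaction and oxazol-2-yl in the other?

Both reactions share the furan `N#C[c:3]1[cH:2][cH:8]o[cH:7]1`, with its cyano group on C3, and both partners carry a methyl group on C9 and a carbon-sulfur double bond between C9 and S6. For the methoxymethyl member the reaction is drawn as `N#C[c:3]1[cH:2][cH:8]o[cH:7]1.COC[C:9](C)=[S:6]>>COC[C@@:9]1(C)[C@H:7]2O[C@H:8]([CH:2]=[C:3]2C#N)[S:6]1`, and the oxazol-2-yl member makes the same connections. In each, two bonds form: C7-C9 and C8-S6. On the way, C9-S6 drops to a single bond, C7-C3 drops to a single bond, C2-C8 drops to a single bond and C3-C2 rises to a double bond.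

One thing differs, the second group on C9. The partner is `COC[C:9](C)=[S:6]` in the methoxymethyl member and `C[C:9](c1ncco1)=[S:6]` in the oxazol-2-yl member. This group stands directly on C9, a reacting atom that gains a new bond, and C9 has as its neighbour S6, the atom that gains the other new bond. Three questions are open. How high is each barrier? How far has each new bond come at the transition state? What charge sits on the two atoms of the thione unit?

For the energies below, the setting, unless another is named: electronic energy, ωB97M-V/def2-TZVP//B3LYP-D3(BJ)/def2-SVP, the gas phase, with a barrier measured from the separated molecules. In the calculation, going from the oxazol-2-yl member to the methoxymethyl member lowers the barrier in electronic energy above the separated molecules at ωB97M-V/def2-TZVP//B3LYP-D3(BJ)/def2-SVP in the gas phase by 1.7 kcal/mol, from 12.0 kcal/mol to 10.3 kcal/mol.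

Now each transition state. For the bonds and charges there, charges are IAO charges and bond orders are Wiberg bond orders in the IAO basis, at B3LYP-D3(BJ)/def2-SVP. The group stands on C9, and C9 is one end of C7-C9. How far has that bond come in each member? Here, the two members are about the same in the share of its change in bond order that C7-C9 has made, the charge on C7 and the charge on C8, all at the transition state. The other new bond is C8-S6. How far has it come? The share of its change in bond order that C8-S6 has made at the transition state of the oxazol-2-yl member, 49%, is larger than that at the transition state of the methoxymethyl member, 38%. Within the oxazol-2-yl member, at the transition state of the oxazol-2-yl member, C8-S6 and C7-C9 are about equally far along. As for its place on the path, the transition state is central in both members.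

Where does the step end? The product of each member carries the furan oxygen as a bridge between C7 and C8. The reaction energy in electronic energy between the separate, relaxed molecules of the two sides at ωB97M-V/def2-TZVP//B3LYP-D3(BJ)/def2-SVP in the gas phase for the methoxymethyl member, -15.4 kcal/mol, is lower than that for the oxazol-2-yl member, -11.3 kcal/mol.

Two atoms remain, the ends of C9-S6. What charge sits on C9, the carrier of the group? The charge on C9 at the transition state of the oxazol-2-yl member, -0.11 e, is more negative than that at the transition state of the methoxymethyl member, -0.07 e. And on its neighbour S6? The charge on S6 at the transition state of the methoxymethyl member, -0.13 e, is more negative than that at the transition state of the oxazol-2-yl member, -0.05 e. Does the charge on S6 at the transition state go along with the barrier in this pair?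

In this pair the lower barrier in electronic energy above the separated molecules at ωB97M-V/def2-TZVP//B3LYP-D3(BJ)/def2-SVP in the gas phase goes with the more negative charge on S6 at the transition state.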